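Which bonds does the reaction `COC(=O)[c:5]1nc[cH:6][n:7][n:2]1.c1cncc([C:4]#[CH:8])c1>>COC(=O)[c:5]1nc[cH:6][cH:8][c:4]1-c1cccnc1.[N:7]#[N:2]` make and break, and how high is its barrier? The bonds to be made are C5-C4 and C6-C8, and the bonds to be broken are C5-N2 and N7-C6. As drawn, from left to right, this step is a Diels-Alder reaction of a triazine or pyridazine with an alkyne in which dinitrogen leaves in the same kinetic step. From the saddle point the path followed at this level leads down to the aromatic ring and dinitrogen and passes the bicyclic adduct's geometry without stopping at a minimum. The triazine `COC(=O)[c:5]1nc[cH:6][n:7][n:2]1` is a six-membered ring of three nitrogen and three carbon atoms. N2 and N7 are neighbours in that ring, with N2 bonded to C5 and N7 bonded to C6. C5 and C6 stand across the ring from each other. C5 bears the methyl ester group and lies between N2 and the third ring nitrogen, while C6 bears hydrogen. The alkyne `[CH:8]#[C:4]c1cccnc1` has C4 and C8 joined by a triple bond. C4 bears a pyridine ring, attached through the ring carbon two bonds from its nitrogen, and C8 is the terminal carbon and bears hydrogen. The carbon with the pyridine ring meets the carbon with the ester group, and the terminal carbon meets C6. New in `COC(=O)[c:5]1nc[cH:6][cH:8][c:4]1-c1cccnc1` is a second pyridine ring, made of C5, C4, C8, C6 and the other carbon and the third nitrogen of the triazine. In it, C4-C8 is a ring bond, C5 bears the ester group, C4 bears the original pyridine ring, and C6 and C8 each bear hydrogen. N2 and N7 leave as `[N:7]#[N:2]`, and N2-N7 rises to a triple bond. Both barriers count from the separated molecules, at B3LYP-D3(BJ)/def2-SVP in the gas phase, with geometries and harmonic frequencies of that level; in this class two molecules meet at the saddle point. The zero-point energy is the vibrational energy left at absolute zero; the saddle point's share less the starting point's is added to the electronic barrier. A correction of +0.6 kcal/mol leads from this step's barrier of 13.3 kcal/mol in electronic energy to 13.9 kcal/mol with zero-point energy. Among 40 steps of this class the correction runs from +0.4 kcal/mol to +1.1 kcal/mol in four cases of five, with +0.7 kcal/mol as its median; the step told here lies inside that range. Adding 0.7 kcal/mol to the electronic barrier of each of these steps gave the one with zero-point energy to within 0.4 kcal/mol in at least four cases in five: the margin to keep. The rule's answer for this step is 14.0 kcal/mol, the calculated barrier 13.9 kcal/mol; they part by 0.1 kcal/mol: inside the margin. This step's electronic barrier is better taken from ωB97M-V/def2-TZVP, which on the same geometries gives 20.8 kcal/mol.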